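How high is the barrier for this step? The step is drawn here: `[Rh+2:2]<-1<-2<-3<-4(<-[c]5([c]1([c]4([c-]3([c]52C)C)C)C)C)([O:1]C(C(C)(C)C)=[O:4])<-[n:5]1ccccc1-c1n(-c2ccc(cc2)Cl)nn[cH:3]1>>[Rh+2:2]<-1<-2<-3<-45(<-[O:1]=C([OH:4])C(C)(C)C)(<-[n:5]6ccccc6-c6[c:3]5nnn6-c5ccc(Cl)cc5)<-[c]5([c]1([c-]4(C)[c]3([c]52C)C)C)C` The step is a metalation of an aromatic carbon by rhodium, with the proton passed to a bound carboxylate. In the starting complex Rh2 carries pentamethylcyclopentadienyl and pivalate. A neural network potential named OrbMol v2 produced energies and geometries. The pivalate is attached through O1, and its other oxygen is O4. N5 belongs to a pyridine ring and is also bonded to Rh2. The carbon beside N5 carries a triazole ring, and C3 of that ring bears H3. A chlorophenyl group sits on the triazole nitrogen next to the carbon joining the pyridine, with chlorine opposite the point of attachment. The whole carries a single positive charge overall, and no counterion was included. By the drawing, Rh2-C3 and H3-O4 form, and C3-H3 breaks. The drawn end therefore contains a new five-membered ring through Rh2, N5, the two linking carbons and C3, while O4 carries the former H3 and the acid stays on Rh2 through O1.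

The drawing leaves several questions open. Does C3 already stand near the metal before the step begins? At the start C3 is within reach of Rh2, a contact that is not drawn. How far has each moving atom travelled at the saddle point, and does H3 pass along a straight line? Rh2-C3 is 2.61 Å in the starting form, 2.20 Å at the top of the barrier and 2.00 Å in the final form. C3-H3 passes from 1.08 Å in the starting form to 1.33 Å at the top of the barrier. H3-O4 is 1.31 Å at the top of the barrier and 0.98 Å in the final form. The angle C3-H3-O4 is 169° at the top of the barrier. Do the two atoms holding the chelating ligand and the pivalate stay in place on the metal? At the top of the barrier Rh2-N5 is 2.14 Å; it is 2.13 Å in the starting form and 2.15 Å in the final form. Rh2-O1 is 2.09 Å at the top of the barrier, against 2.05 Å in the starting form and 2.15 Å in the final form. What angles does C3 make at the metal? The angle N5-Rh2-C3 is 78° at the top of the barrier and 77° in the final form. The angle O1-Rh2-C3 is 98° at the top of the barrier.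

OrbMol v2 approximates ωB97M-V/def2-TZVPD; a small network trained at this level on like steps corrected the electronic energies. Electronic energies contain no zero-point energy, and a hydrogen moves in this step. Gas-phase electronic energy is meant, measured from the starting form. The path crosses a saddle point 9.6 kcal/mol above the start. The barrier comes from a single initial conformer. The barrier counts from the form with a free carboxylate arm, not from the chelate. Counted from the start, the final form is 6.6 kcal/mol lower.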